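`CC[n:1]1[n:9][c:5](-c2cccnc2)[o:2][c:4]1=O`

The reactant is a five-membered ring of two nitrogen atoms, two carbon atoms and one oxygen atom, carrying a pyridine ring, an ethyl group and a carbonyl oxygen. The ethyl group stands on N1 and the pyridine ring on C5. N1 is bonded to N9 and to C4; C4 is the carbonyl carbon, and the ring oxygen O2 links it to C5. The step as drawn is `CC[n:1]1[n:9][c:5](-c2cccnc2)[o:2][c:4]1=O>>CC[N-:1][N+:9]#[C:5]c1cccnc1.O=[C:4]=[O:2]`. As drawn, from left to right, this step is a loss of carbon dioxide from a 1,3,4-oxadiazol-2(3H)-one to a nitrile imine.

Reading the two sides against each other, C5-O2 and N1-C4 are the two bonds that break. The carbonyl carbon C4 leaves with O2, and C4-O2 rises to a double bond in carbon dioxide. In the other product, C5-N9 is drawn as a triple bond, the pyridine ring stays on C5 and the ethyl group stays on N1; N1 carries a formal negative charge and N9 a formal positive one.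

The saddle point and the minima on both sides were optimised at B3LYP-D3(BJ)/def2-SVP. The two further levels, M06-2X/6-31G(d) and ωB97X-D/6-311+G(d,p), are single points on those structures. How high does the saddle point stand above the reactant at each of these levels? How far apart do the numbers lie from one level to the next? And what does each level give for the energy between the two sides?

Unless something else is named, an energy here is an electronic energy at B3LYP-D3(BJ)/def2-SVP in the gas phase, and a barrier is counted from the reactant at its lowest located minimum. For the loss of carbon dioxide, the optimised structures yield a 54.5 kcal/mol barrier in electronic energy above the reactant at its lowest located minimum at B3LYP-D3(BJ)/def2-SVP in the gas phase. The first single point on these structures delivers a 62.7 kcal/mol barrier in electronic energy above the reactant at its lowest located minimum at M06-2X/6-31G(d)//B3LYP-D3(BJ)/def2-SVP in the gas phase. The second single point comes out at a 58.3 kcal/mol barrier in electronic energy above the reactant at its lowest located minimum at ωB97X-D/6-311+G(d,p)//B3LYP-D3(BJ)/def2-SVP in the gas phase.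

Now the two sides of the step. The optimised minima yield a reaction energy of 49.6 kcal/mol in electronic energy between the separate, relaxed molecules of the two sides at B3LYP-D3(BJ)/def2-SVP in the gas phase. The first single point delivers a reaction energy of 57.9 kcal/mol in electronic energy between the separate, relaxed molecules of the two sides at M06-2X/6-31G(d)//B3LYP-D3(BJ)/def2-SVP in the gas phase. The second single point comes out at a reaction energy of 49.3 kcal/mol in electronic energy between the separate, relaxed molecules of the two sides at ωB97X-D/6-311+G(d,p)//B3LYP-D3(BJ)/def2-SVP in the gas phase.

How far does each single-point barrier lie from the value at the level of the geometry? From B3LYP-D3(BJ)/def2-SVP to M06-2X/6-31G(d)//B3LYP-D3(BJ)/def2-SVP the barrier, counted from the reactant at its lowest located minimum, rises by 8.2 kcal/mol; both barriers are in electronic energy in the gas phase. For the second single point, from B3LYP-D3(BJ)/def2-SVP to ωB97X-D/6-311+G(d,p)//B3LYP-D3(BJ)/def2-SVP the barrier, counted from the reactant at its lowest located minimum, rises by 3.8 kcal/mol; both barriers are in electronic energy in the gas phase.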